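`CC(C)(C)/[CH:8]=[CH:4]/[CH2:2][Se@@:9](C)=[O:3]`

The ring in which the bonds change has five atoms: O3, Se9, C2, C4 and C8 of `CC(C)(C)/[CH:8]=[CH:4]/[CH2:2][Se@@:9](C)=[O:3]>>CC(C)(C)[C@H:8]([O:3][Se:9]C)[CH:4]=[CH2:2]`. The starting material is a selenoxide on an open carbon chain. The selenium atom Se9 carries the oxygen O3, a methyl group and the methylene carbon C2, and it is drawn as a stereocentre. From C2 the chain runs to C4 and on to C8, with an (E) double bond between C4 and C8. C4 carries one hydrogen; C8 carries one hydrogen and a tert-butyl group. At the tert-butyl end of the chain, O3 attacks C8 and the bond C8-O3 forms. In the same step C2-Se9 breaks, and the selenium comes off the methylene carbon. The double bond shifts along the chain: C4-C2 rises to a double bond and C8-C4 drops to a single bond. The selenium-oxygen link Se9-O3 drops to a single bond. In the product, C8 is a new stereocentre that bears O3, O3 links C8 to Se9, and C2 is the methylene end of a vinyl group on C8. As drawn, this reaction is a [2,3]-sigmatropic rearrangement of an allylic sulfoxide or selenoxide (the Mislow-Evans type); a card (the numbers of one class's reactions, counted together) of that class is counted over 33 such reactions that we have computed ourselves; these reactions all start from allyl methyl selenoxide, or an allyl methyl selenoxide with a group on the middle carbon or an (E) group on the far end carbon of the allyl part. Measured from the minimum at the reactant end of the path, every barrier here is an electronic energy at ωB97M-V/def2-TZVP//B3LYP-D3(BJ)/def2-SVP in the gas phase. On the card the middle eight tenths of the barriers run from 14.9 kcal/mol to 19.0 kcal/mol, around a median of 16.5 kcal/mol. How far the median of the others carries as an estimate, the members show: left out in turn and given it, they are missed by 1.3 kcal/mol on the mean; for 82% of them it lies within two kcal/mol. The other members' median gives this reaction 16.6 kcal/mol. This reaction's barrier from the calculation itself is 14.8 kcal/mol. Against the card's middle eight tenths this barrier lies at the span's lower edge, within 0.1 kcal/mol of that end. At 1.8 kcal/mol too high, the estimate's miss is larger than the card's mean error of 1.3 kcal/mol. At the saddle point, for C8-O3 eight of ten of the card's reactions have 2.06 Å to 2.15 Å, the card estimates 2.12 Å, and the calculation gives 2.15 Å; for C2-Se9 eight of ten of the card's reactions have 2.42 Å to 2.60 Å, the card estimates 2.51 Å, and the calculation gives 2.50 Å.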